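`FC(F)(F)[C:9]([CH:4]=[CH2:7])=[CH2:8].O=C1C=CC(=O)[CH:6]=[C:1]1Br>>O=C1C=CC(=O)[C@H:6]2[CH2:8][C:9](C(F)(F)F)=[CH:4][CH2:7][C@@:1]12Br`

`Cl[C:9]([CH:4]=[CH2:7])=[CH2:8].O=C1C=CC(=O)[CH:6]=[C:1]1Br>>O=C1C=CC(=O)[C@H:6]2[CH2:8][C:9](Cl)=[CH:4][CH2:7][C@@:1]12Br`

The pair shown is made of two reactions of a single class: from left to right as drawn, a Diels-Alder reaction each time.

One thing differs between the two drawings: the group on C9, a trifluoromethyl group in the trifluoromethyl member and a chlorine atom in the chloro member.

On the left-hand side of each reaction stand two molecules. One is a four-carbon diene, with double bonds C9-C8 and C7-C4 joined through C4-C9. The other is the bromoquinone, the same molecule for both members, whose ring double bond C1-C6 carries bromine on C1 and hydrogen on C6.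

On the right-hand side stands one molecule with two six-membered rings that share C1-C6. For both members, C7-C1 forms and C8-C6 forms, and these two new bonds close the new ring of C1, C6, C8, C9, C4 and C7. C9-C8 drops to a single bond, C7-C4 drops to a single bond, and C1-C6 drops to a single bond. C4-C9 rises to a double bond. No atom leaves either molecule.

On the left-hand side, the changed group sits on C9, an inner carbon of the diene and an atom whose bonds change. C9 takes part in neither new bond, but it is next to C8, one end of C8-C6. On the right-hand side, the group sits on the same carbon, now a ring carbon of the double bond C4-C9.

Reactants and products keep the structures optimised at B3LYP-D3(BJ)/def2-SVP, at whichever level their energy is computed; one definition serves both members: right-hand side less left-hand side, taken between the separate, relaxed molecules of the two sides; lower means further towards the negative; at 1.0 kcal/mol or less apart, two reaction energies are too close to call; the reaction energies compared are electronic ones, for the gas phase.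

The trifluoromethyl member's reaction energy at B3LYP-D3(BJ)/def2-SVP amounts to -47.6 kcal/mol, the chloro member's to -45.3 kcal/mol: a difference of 2.3 kcal/mol, and the trifluoromethyl member lies lower.

Taken at B3LYP-D3(BJ)/def2-TZVP, the reaction energy is -39.4 kcal/mol in the trifluoromethyl member's case and -37.4 kcal/mol in the chloro member's: a difference of 2.0 kcal/mol, and the trifluoromethyl member lies lower.

The difference, the chloro member's reaction energy less the trifluoromethyl member's, is itself a reaction energy: that of a formal exchange, the chloro member's reaction run forwards and the trifluoromethyl member's run backwards.

Between B3LYP-D3(BJ)/def2-SVP and B3LYP-D3(BJ)/def2-TZVP the shifts in reaction energy are +8.2 kcal/mol for the trifluoromethyl member, +7.9 kcal/mol for the chloro member; that takes the difference from +2.3 kcal/mol to +2.0 kcal/mol: a change of 0.3 kcal/mol.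

Within the class (3,580 counted pairs from 3,825 reactions), 0.4 kcal/mol is the median size of a difference's change, 7.7 kcal/mol that of a reaction energy's shift; in eight pairs out of ten the change is 0.9 kcal/mol or less; a lower member can be named at B3LYP-D3(BJ)/def2-SVP in 2,304 pairs: at B3LYP-D3(BJ)/def2-TZVP the same member is lower in 2,049, the other in 27, and the call is too close in 228; this pair was itself counted.

For a pair of the class that was not counted, take the difference at B3LYP-D3(BJ)/def2-TZVP to be its value at B3LYP-D3(BJ)/def2-SVP: within 0.9 kcal/mol of that value eight times out of ten; the lower member stays the lower in 2,049 of 2,304 pairs that can be ranked; for a single reaction energy the median shift is 7.7 kcal/mol, two times the difference's 0.4 kcal/mol or more; the accuracy of either level is not what these counts test.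

In this pair the difference changes by 0.3 kcal/mol, within the rule's 0.9 kcal/mol; at B3LYP-D3(BJ)/def2-SVP as at B3LYP-D3(BJ)/def2-TZVP, the lower reaction energy belongs to the trifluoromethyl member.

How often such an estimate holds was counted on some computed cases of the class; for further cases it may hold less often.

With the geometries unchanged, a better level, ωB97M-V/def2-TZVP, gives reaction energies of -49.0 kcal/mol for the trifluoromethyl member and -47.0 kcal/mol for the chloro member.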